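Student: Where does the transition state lie when these two molecules join, and how high does it stand?

Tutor: Good question, and we can take it slowly. Start at the reactant end of the path, where no bond has started to change, and read the drawing with me. The reaction as drawn is `c1ccc([N-:7][N+:9]#[CH:3])cc1.c1csc([C:4]#[CH:5])c1>>c1ccc(-[n:7]2[n:9][cH:3][c:4](-c3cccs3)[cH:5]2)cc1`.

As drawn, from left to right, this step is a 1,3-dipolar cycloaddition of a nitrile imine to an alkyne.

Take the first partner, `c1ccc([N-:7][N+:9]#[CH:3])cc1`. A phenyl ring is attached to N7, N7 is joined to N9, and N9 is joined to C3, a terminal carbon that carries one hydrogen. The formal charges are negative on N7 and positive on N9, and C3-N9 is drawn as a triple bond. Now the second partner, `c1csc([C:4]#[CH:5])c1`. A thiophene ring is attached to C4, and C4-C5 is drawn as a triple bond ending in a carbon that carries one hydrogen.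

The product is `c1ccc(-[n:7]2[n:9][cH:3][c:4](-c3cccs3)[cH:5]2)cc1`, and it contains a new ring of five atoms. Walk round that ring by its labels: N7, N9, C3, C4, C5, and back to N7. The phenyl ring is still on N7 and the thiophene ring is still on C4. Comparing the two sides of the drawing, we can name the two bonds that form: C3-C4 and N7-C5.

To go any further we need the calculation, so let us fix the terms. What follows is electronic energy at B3LYP-D3(BJ)/def2-SVP in the gas phase, with each barrier counted from the complex of the two partners, wherever nothing else is named. Bond orders are Wiberg bond orders in the IAO basis and charges are IAO charges.

Three things are open: the place of the transition state on the path, its height, and the progress of the two new bonds there.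

Where on the path does the transition state lie? The transition state comes at 23% of the stretch of the path in which the bonds change.

The atoms to look at are C3 and C4, and also N7 and C5. The point at 23% of the stretch of the path in which the bonds change has an electronic energy at B3LYP-D3(BJ)/def2-SVP in the gas phase of 12.9 kcal/mol above the complex of the two partners, with 2.35 Å for C3-C4 (bond order 0.23), 2.37 Å for N7-C5 (0.20).

How high is the climb? It comes out as a 12.9 kcal/mol barrier above the complex of the two partners, in electronic energy at B3LYP-D3(BJ)/def2-SVP in the gas phase. Beside it stands a 14.5 kcal/mol barrier above the complex of the two partners, in electronic energy at ωB97M-V/def2-TZVP//B3LYP-D3(BJ)/def2-SVP in the gas phase.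

How far have the two forming bonds come at the transition state? At the transition state the two forming bonds stand, on average, at 17% of their change in bond order; under 40% counts as early and over 60% as late, so it is early; the per cent of the stretch measures something else, the place on the way.

Along the path the bonds change in one stage.

Now take C3 with C4 and N7 with C5 once more. The point at 98% of the stretch of the path in which the bonds change has an electronic energy at B3LYP-D3(BJ)/def2-SVP in the gas phase of 72.9 kcal/mol below the complex of the two partners, with 1.45 Å for C3-C4 (bond order 1.21), 1.47 Å for N7-C5 (1.16).

The point at 98% of that stretch is not the path's end: its energy stands 27.1 kcal/mol above the minimum at the product end of the path. The calculation gives a -100.0 kcal/mol reaction energy between the minima at the two ends of the path, in electronic energy at B3LYP-D3(BJ)/def2-SVP in the gas phase.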